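`CC/[N:9]=[C:4](\CC(=O)OC)[N:5](C)[C:2](C)=O`

C2-N9 forms and C2-N5 breaks in the reaction as drawn: `CC/[N:9]=[C:4](\CC(=O)OC)[N:5](C)[C:2](C)=O>>CC[N:9](/[C:4](CC(=O)OC)=[N:5]/C)[C:2](C)=O`. The step drawn here, read from left to right, is a 1,3-shift of an acyl group between the two nitrogens of an amidine.

In the reactant, N9 carries an ethyl group and is joined to C4 by a double bond. C4 is the amidine carbon, and it also bears a methylene group that leads on to a methyl ester. N5, the other nitrogen on C4, carries a methyl group and an acetyl group. C2 is the carbonyl carbon of that acetyl group, with its own methyl group and a doubly bonded oxygen. In the step, N5-C4 rises to a double bond, and C4-N9 drops to a single bond. In the product, N9 has three single bonds, to the ethyl group, to C2 and to C4, and N5 has its methyl group and the double bond to C4.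

Every barrier is taken from the reactant at its lowest located minimum; a solvent model enters by single points alone, on the geometries optimised in the gas phase; one level serves throughout, B3LYP-D3(BJ)/def2-SVP, and the energies are electronic. This step has a barrier of 33.0 kcal/mol in the gas phase and one of 31.5 kcal/mol in a conductor-like polarizable continuum model of toluene: a change of -1.5 kcal/mol. In the class as counted, 86 steps, the same change of medium shifts the barrier by -1.1 kcal/mol in the median, and by -2.0 kcal/mol to -0.4 kcal/mol in eight of ten; this step belongs to those counted and lies within that span. If a further step of this class is in question, take 1.1 kcal/mol off its barrier in the gas phase to estimate the one in the conductor-like model of toluene, the margin being 0.9 kcal/mol, the span's greatest distance from the median; the margin tells how well the one medium's barrier can stand in for the other's, nothing on the continuum model's accuracy; at 0.9 kcal/mol the margin is over half of the median's 1.1 kcal/mol: the rule says which way the barrier shifts rather than how far. Worked through for this step, 33.0 kcal/mol less 1.1 kcal/mol equals 31.9 kcal/mol; the barrier computed in the conductor-like model of toluene is 31.5 kcal/mol, and that leaves 0.4 kcal/mol, inside the margin; the barrier in the gas phase, left as it is, lies 1.5 kcal/mol from the value computed in the conductor-like model of toluene.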